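At the reactant end of the path two molecules lie side by side, with every bond as drawn: `[NH2:1][CH2:3][OH:8]` and `[H]/[N:2]=[N:9]\N=C`. In the aminomethanol, C3 carries the amino nitrogen N1 on one side and the hydroxyl oxygen O8 on the other, and H1 is one of the hydrogens on N1. In the partner, N2 bears a hydrogen and is doubly bonded to N9, which is joined in turn to a nitrogen that carries a terminal methylene group. The products are `[NH:1]=[CH2:3]` and `C=N[N:9]([NH2:2])[OH:8]`. Reading one side against the other gives the list of changes. H1-N2 forms and O8-N9 forms. N1-H1 breaks and C3-O8 breaks. C3-N1 rises to a double bond, and N9-N2 drops to a single bond. The hydroxyl group and one hydrogen thus pass from the first molecule to the two ends of the nitrogen-nitrogen double bond of the second, and the reacting atoms form a ring of six atoms at the transition state.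

Three questions are open. Where on the path does the transition state lie? How high is it? Do the transfer of the hydrogen and the transfer of the hydroxyl group run side by side, or one after the other?

Two conventions come before any number. On the energies, what follows is electronic energy at B3LYP-D3(BJ)/def2-SVP in the gas phase wherever nothing else is named, with each barrier counted from the complex of the two partners. On the bonds, the bond orders are of Wiberg's kind, in the IAO basis.

The place to begin is the very start of the stretch, where the thing to look at is the distance of each migrating atom from its old and its new neighbour. In the optimised path, 1% into the stretch of the path in which the bonds change, the electronic energy at B3LYP-D3(BJ)/def2-SVP in the gas phase stands at 12.3 kcal/mol above the complex of the two partners; H1-N2 is 1.86 Å long (bond order 0.08), O8-N9 is 2.43 Å long (0.03), N1-H1 is 1.02 Å long (0.84), C3-O8 is 1.52 Å long (0.85).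

The next thing to locate is the top of the profile. By the computed bond orders, the transition state lies at 46% of the stretch of the path in which the bonds change. The climb to it comes out as a barrier of 53.2 kcal/mol in electronic energy above the complex of the two partners at B3LYP-D3(BJ)/def2-SVP in the gas phase. A single-point energy on the same geometry yields a barrier of 63.8 kcal/mol in electronic energy above the complex of the two partners at ωB97M-V/def2-TZVP//B3LYP-D3(BJ)/def2-SVP in the gas phase.

The question of sequence concerns the oxygen, which has to leave C3 and arrive at N9. For this pair, along the path O8-N9 lags behind C3-O8. For the hydrogen and the oxygen on the acceptor side, along the path H1-N2 changes before O8-N9.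

What remains is the product end of the stretch, where the same four contacts are to be read again, with attention to the new bond of O8. There, 99% into the stretch of the path in which the bonds change, the electronic energy at B3LYP-D3(BJ)/def2-SVP in the gas phase stands at 40.5 kcal/mol above the complex of the two partners; H1-N2 is 1.03 Å long (bond order 0.82), O8-N9 is 1.59 Å long (0.77), N1-H1 is 1.88 Å long (0.09), C3-O8 is 2.52 Å long (0.04).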